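`CC[B:7](CC)[CH2:2]/[CH:3]=[CH:6]/OC(F)(F)F>>CC[B:7](CC)[C@@H:6](OC(F)(F)F)[CH:3]=[CH2:2]`

`CC[B:7](CC)[CH2:2]/[CH:3]=[CH:6]/F>>CC[B:7](CC)[C@@H:6](F)[CH:3]=[CH2:2]`

One class holds both reactions shown: taken from left to right as drawn, either one is a 1,3-borotropic shift of an allylboron compound.

The single change between the two structures is the group on C6: the trifluoromethoxy member carries a trifluoromethoxy group there, bonded through its oxygen, and the fluoro member carries a fluorine atom. On the left-hand side of each stands an allylboron compound: B7, bearing two ethyl groups, is bonded to the methylene carbon C2, C2 is bonded to C3, and C3 is double-bonded to C6, which holds the group and one hydrogen. On the right-hand side stands an isomer in which C6 bears B7, the group and one hydrogen, and C3 and C2 make up a terminal vinyl group. The same bonds change in both members. B7-C6 forms and B7-C2 breaks. C3-C6 drops to a single bond and C2-C3 rises to a double bond. On each side the group is bonded directly to C6, an atom whose bonds change. On the left-hand side, C6 is three bonds away from B7; on the right-hand side, the group and B7 share C6.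

Both reaction energies are defined alike: the difference between the reactant and the product, each at its lowest located minimum, with the left-hand side subtracted; lower means more negative or less positive, and a lower member is named only where the two differ by more than 1.0 kcal/mol; the four numbers rest on the structures optimised at B3LYP-D3(BJ)/def2-SVP, on which the harmonic frequencies are computed at the same level; the reaction energies compared come from the single level B3LYP-D3(BJ)/def2-SVP, for the gas phase; a molecule's zero-point-corrected energy takes in, beside the electronic energy, the energy that its harmonic vibrations keep at absolute zero.

For the reaction energy in electronic energy the calculation returns 0.5 kcal/mol for the trifluoromethoxy member and 1.2 kcal/mol for the fluoro member; with a difference of 0.7 kcal/mol no lower member is named.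

The trifluoromethoxy member has a reaction energy of 0.1 kcal/mol in the zero-point-corrected energy, the fluoro member one of 1.6 kcal/mol, so that the trifluoromethoxy member lies 1.5 kcal/mol lower.

On paper, the fluoro member's reaction forwards and the trifluoromethoxy member's backwards add up to an exchange, whose energy is the fluoro member's reaction energy less the trifluoromethoxy member's.

From electronic energy to the zero-point-corrected energy, -0.4 kcal/mol is the shift of the trifluoromethoxy member's reaction energy and +0.4 kcal/mol that of the fluoro member's; the difference was +0.7 kcal/mol and becomes +1.5 kcal/mol: a change of 0.8 kcal/mol.

The count for this class covers 88 pairs built from 89 reactions: by size, reaction energies shift by 0.2 kcal/mol in the median and differences change by 0.4 kcal/mol; eight in ten differences change by no more than 0.6 kcal/mol; 69 pairs can be ranked in electronic energy, and in the zero-point-corrected energy the ranking is unchanged in 69, reversed in none and lost, as too close, in none; this pair is one of the pairs counted for the class.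

In the case of one more pair from this class, carry the difference in electronic energy over unchanged; eight times out of ten the difference in the zero-point-corrected energy lies within 0.6 kcal/mol of that; the ranking is kept in 69 of 69 ranked pairs; here the difference is no steadier than a single reaction energy, whose median shift is 0.2 kcal/mol against 0.4 kcal/mol; agreement between the two settings is counted; the accuracy of the harmonic treatment is a separate matter.

This pair's own difference changes by 0.8 kcal/mol between the two settings, outside the rule's 0.6 kcal/mol; and a ranking is possible in the zero-point-corrected energy (the trifluoromethoxy member lower) but not in electronic energy.

How often such an estimate holds was counted on some computed cases of the class; for further cases it may hold less often.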